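`C[C:6]([N+](=O)[O-])=[CH2:4].Fc1c(F)c(F)c([C:5](=[O:8])[O:1][OH:3])c(F)c1F>>C[C@:6]1([N+](=O)[O-])[CH2:4][O:3]1.Fc1c(F)c(F)c([C:5]([OH:8])=[O:1])c(F)c1F`

`C[C:6](C(F)(F)F)=[CH2:4].Fc1c(F)c(F)c([C:5](=[O:8])[O:1][OH:3])c(F)c1F>>C[C@@:6]1(C(F)(F)F)[CH2:4][O:3]1.Fc1c(F)c(F)c([C:5]([OH:8])=[O:1])c(F)c1F`

Each of the two reactions drawn here, read from left to right, is an epoxidation of an alkene by a peracid (the Prilezhaev reaction).

One group differs between the two: C6 carries the nitro group in the nitro member and the trifluoromethyl group in the trifluoromethyl member. Everything else in the drawings is shared. Each alkene has a methylene end, C4, double-bonded to C6, and C6 also holds a methyl group. In the nitro member, C6 is bonded to a nitrogen with a formal plus charge; that nitrogen has one oxygen drawn with a double bond and one drawn with a single bond and a formal minus charge. In the trifluoromethyl member, C6 is bonded to a carbon bearing three fluorines. The changed group sits directly on a reacting atom: C6 gains a bond in the reaction.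

The oxidant in both is a peracid. Its carbon C5 stands on a benzene ring with five fluorines and bears the carbonyl oxygen O8 and the oxygen O1; O1 is bonded to O3, which carries H3. For both members, C4-O3 and C6-O3 form, O3-O1 breaks, O3-H3 breaks and H3-O8 forms. C4-C6 drops to a single bond, O1-C5 rises to a double bond and C5-O8 drops to a single bond. In the products, O3 bridges C4 and C6 in an epoxide that keeps the methyl group and the varied group on C6. The peracid ends as the carboxylic acid, with the former H3 on O8 and O1 as its carbonyl oxygen.

Either member's barrier starts from the separated molecules; every barrier below is computed at B3LYP-D3(BJ)/def2-SVP in the gas phase; no lower barrier is named where the two lie within 1.0 kcal/mol; the geometries come from B3LYP-D3(BJ)/def2-SVP for both kinds of energy, the harmonic frequencies from the same level; 298.15 K and 1 atm, ideal gas, are the conditions of the free energies; at the saddle point the two molecules move as one: of two molecules' translation and rotation only one molecule's is left, and the free energy counts that loss where the electronic energy does not.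

The nitro member comes to a barrier of 14.9 kcal/mol in electronic energy, the trifluoromethyl member to one of 12.8 kcal/mol, a gap of 2.1 kcal/mol with the trifluoromethyl member as the lower.

In free energy the calculation gives 25.6 kcal/mol for the nitro member and 23.6 kcal/mol for the trifluoromethyl member: the two lie 2.0 kcal/mol apart, and the trifluoromethyl member has the lower barrier.

With the change of the kind of energy the nitro member's barrier moves by +10.7 kcal/mol and the trifluoromethyl member's by +10.8 kcal/mol; the gap between the two, counted as the trifluoromethyl member's barrier less the nitro member's, changes from -2.1 kcal/mol to -2.0 kcal/mol, by 0.1 kcal/mol.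

Over 551 counted pairs, made of 404 reactions of this class, the sizes of the moves have these medians: 10.9 kcal/mol for a barrier, 0.3 kcal/mol for a gap; for eight of ten gaps the move is 0.8 kcal/mol or less; where the gap is called in electronic energy, in 390 pairs, the order holds in free energy in 361, turns in none and is too close to call in 29; the count takes in this pair too.

If a further pair of this class is in question, the gap in free energy is usually found within 0.8 kcal/mol of the gap in electronic energy; a barrier by itself moves by 10.9 kcal/mol in the median, at least twice as far as a gap (0.3 kcal/mol); what is counted is what the change of the kind of energy does to a pair's gap, not the error of the harmonic treatment.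

For this pair the gap's move is 0.1 kcal/mol: within the 0.8 kcal/mol that covers eight cases of ten; and the order stands: the lower barrier is the trifluoromethyl member's in electronic energy and in free energy.

How often such an estimate holds was counted on some computed cases of the class; for further cases it may hold less often.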